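`[CH2:8]=[N+:6]=[N-:3].COC[C:2](C(=O)OC)=[CH2:5]`

Student: When the diazo compound adds to this acrylate, what actually happens to the bonds along the way, and how high is the hill?

Start with the bonds that have to be made. C8-C5 forms, and N3-C2 forms. Nothing breaks outright. Let me show you where these atoms sit. The one partner is `[CH2:8]=[N+:6]=[N-:3]`, a chain of three heavy atoms: the methylene carbon C8, the central nitrogen N6 with a formal positive charge, and the terminal nitrogen N3 with a formal negative charge. The other partner is `COC[C:2](C(=O)OC)=[CH2:5]`. Its alkene has an unsubstituted methylene end, C5, and a carbon C2 that carries both the methyl ester group and the methoxymethyl group. The product is `COC[C@:2]1(C(=O)OC)[N:3]=[N:6][CH2:8][CH2:5]1`, in which C2, N3, N6, C8 and C5 make up a ring, and C2 has become a stereocentre with four different neighbours.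

Read the drawings a little further. C5-C2 drops to a single bond, and C8-N6 drops to a single bond as well. N6 and N3 stay joined and end as the double bond of the ring. At the transition state the reacting atoms form a ring of five atoms, and the ester carbonyl group lies s-cis to the reacting C5-C2 double bond.

That leaves the things the drawings cannot tell you. Where along the path does the transition state lie? How far has each of the two new bonds come there? Do the bonds change in one go or in separate episodes? And how high is the barrier?

Two conventions, so that the numbers mean something: bond orders are Wiberg bond orders in the IAO basis, and energies are given in electronic energy at B3LYP-D3(BJ)/def2-SVP in the gas phase, unless something else is named, and a barrier is counted from the complex of the two partners.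

Now walk the path from the reactant end. Look at the two gaps that have to close, the carbon-carbon one and the nitrogen-carbon one, near the start of the stretch: 3% into the stretch of the path in which the bonds change, the electronic energy at B3LYP-D3(BJ)/def2-SVP in the gas phase stands at 4.8 kcal/mol above the complex of the two partners; C8-C5 is 2.64 Å long (bond order 0.08), N3-C2 is 2.76 Å long (0.04).

The next thing to locate is the top. In the calculation, the transition state comes at 34% of the stretch of the path in which the bonds change, and judged by how far the bond changes have come, the transition state is early. Keep your eye on the same two gaps at that place: 34% into the stretch of the path in which the bonds change, the electronic energy at B3LYP-D3(BJ)/def2-SVP in the gas phase stands at 11.3 kcal/mol above the complex of the two partners; C8-C5 is 2.15 Å long (bond order 0.39), N3-C2 is 2.50 Å long (0.18). As for the two new bonds compared with each other, at the transition state, N3-C2 is less advanced than C8-C5.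

Beyond the top, ask what the two contacts look like around the middle of the stretch, and where the energy stands: 51% into the stretch of the path in which the bonds change, the electronic energy at B3LYP-D3(BJ)/def2-SVP in the gas phase stands at 5.8 kcal/mol above the complex of the two partners; C8-C5 is 1.89 Å long (bond order 0.70), N3-C2 is 2.36 Å long (0.35).

You can also ask of each new bond where it reaches its own midpoint. The computed bond orders say that C8-C5 is half changed at 40% of the stretch of the path in which the bonds change, while N3-C2 is half changed at 62% of that stretch. On the question of episodes, along the path the bonds change in one stage.

Last, the height of the hill you asked about. The path we have just followed has a barrier of 11.3 kcal/mol in electronic energy above the complex of the two partners at B3LYP-D3(BJ)/def2-SVP in the gas phase. Taking the same geometries and evaluating the energy again with the second method yields a barrier of 13.2 kcal/mol in electronic energy above the complex of the two partners at ωB97M-V/def2-TZVP//B3LYP-D3(BJ)/def2-SVP in the gas phase.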